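A: Take what the forecaster had in hand: the structures, the bonds that change, the level, the medium and the question asked. It had no number of the calculation.

B: Then draw the step for me.

A: The step is `C[C:7]1(C)[N:6]=[N:5][C:1](C)(C)[S:4]1>>C[C:7](C)=[S+:4][C-:1](C)C.[N:6]#[N:5]`. The step drawn here, read from left to right, is a loss of dinitrogen from a 2,5-dihydro-1,3,4-thiadiazole to a reactive thiocarbonyl ylide, which goes on to a thiirane in the Barton-Kellogg olefination.

B: What can be read off the drawing alone?

A: The reactant is a ring of five atoms: one sulfur, two nitrogens and two carbons. Each of those carbons carries two methyl groups. C1 and C7 are both bonded to S4, and N5 is double-bonded to N6. Two bonds break, C7-N6 and N5-C1. On the product side N6-N5 is drawn as a triple bond and C7-S4 as a double bond, with a positive formal charge on S4 and a negative one on C1.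

B: From that, how did it reason toward a barrier?

A: The forecaster reasoned that losing dinitrogen would make the step strongly downhill. It reasoned that this ring should open on mild warming. The forecaster thought that the methyl groups would lower the barrier as well. From the warming the forecaster inferred a figure for the barrier.

B: And the transition state?

A: The forecaster argued that a strongly downhill step should reach its transition state early. It reasoned that the system should be committed to fragmentation soon into the stretching of the two bonds. The forecaster expected C7-N6 to be a little longer than N5-C1 there.

B: Begin with the geometry. Where do the two bonds start?

A: The optimised ring has C7-N6 measuring 1.48 Å at the reactant end of the path and N5-C1 measuring 1.48 Å.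

B: And at the saddle point, bond by bond?

A: The computed saddle point has C7-N6 measuring 2.09 Å at the transition state. The forecast of 2.10 Å for C7-N6 was 0.01 Å too long, which counts as a hit. On the other side of the ring the same structure has N5-C1 measuring 2.08 Å. The forecast of 2.02 Å for N5-C1 was 0.06 Å too short, which counts as a hit.

B: How far have those two bonds come?

A: The bond orders are of Wiberg's kind, in the IAO basis and the charges are IAO charges, at B3LYP-D3(BJ)/def2-SVP. The saddle point carries a bond order of 0.39 for C7-N6 at the transition state and a bond order of 0.39 for N5-C1. The two breaking bonds have made 60% of their change in bond order on average. The blind forecast that the transition state would be early does not hold: this is a late transition state.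

B: Does one of the two bonds run ahead of the other?

A: C7-N6 and N5-C1 are about equally far along at the transition state, and along the path C7-N6 and N5-C1 change together. The path runs in one stage.

B: What of the bonds around the breaking pair?

A: Between the nitrogens the saddle point has a bond order of 2.51 for N6-N5 at the transition state. Around sulfur the structure has a bond order of 1.16 for C7-S4 and a bond order of 1.16 for C1-S4.

B: And the charge on one of the ring carbons?

A: The calculation assigns a charge of 0.05 e on C7 at the reactant end of the path and a charge of -0.09 e on C7 at the transition state.

B: Now the energies. How high is the climb?

A: What follows is enthalpy at ωB97M-V/def2-TZVP on geometries from B3LYP-D3(BJ)/def2-SVP in the gas phase wherever nothing else is named, with each barrier counted from the minimum at the reactant end of the path. For the whole step the calculation has a reaction energy in enthalpy between the minima at the two ends of the path at ωB97M-V/def2-TZVP//B3LYP-D3(BJ)/def2-SVP in the gas phase that comes to 12.5 kcal/mol. The blind forecast that the step would be strongly downhill does not hold at this level: between those minima it is uphill in enthalpy. The climb comes out as a barrier of 34.0 kcal/mol in enthalpy above the minimum at the reactant end of the path at ωB97M-V/def2-TZVP//B3LYP-D3(BJ)/def2-SVP in the gas phase. The blind forecast of 25.0 kcal/mol for the barrier in enthalpy above the minimum at the reactant end of the path at ωB97M-V/def2-TZVP//B3LYP-D3(BJ)/def2-SVP in the gas phase was 9.0 kcal/mol too low.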